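Anyone drawing this cycloaddition puts down two products from the same two molecules: the nitrile oxide `N#C[C:1]#[N+:6][O-:8]` and the alkene `COC(=O)[C:3](SC)=[CH2:5]`. In the nitrile oxide, C1 is the carbon that holds the cyano group and is bonded to N6, and O8 is the oxygen, with the formal negative charge. In the alkene, C3 carries both the methylthio group and the ester group, and C5 is the bare methylene end. What differs between the paths is which end of the alkene goes to which end of the nitrile oxide.

The substituted carbon at oxygen path joins C3 to O8 and C5 to C1, as in `N#C[C:1]#[N+:6][O-:8].COC(=O)[C:3](SC)=[CH2:5]>>COC(=O)[C@@:3]1(SC)[O:8][N:6]=[C:1](C#N)[CH2:5]1`. Its two new bonds are C1-C5 and O8-C3, and its product is `COC(=O)[C@:3]1(SC)[CH2:5][C:1](C#N)=[N:6][O:8]1`. In that ring, C5 stands as a methylene between C3 and C1, and N6 links C1 to O8.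

The substituted carbon at carbon path pairs the ends the other way, as in `N#C[C:1]#[N+:6][O-:8].COC(=O)[C:3](SC)=[CH2:5]>>COC(=O)[C@@:3]1(SC)[C:1](C#N)=[N:6][O:8][CH2:5]1`. Its two new bonds are C1-C3 and O8-C5, and its product is `COC(=O)[C@:3]1(SC)[CH2:5][O:8][N:6]=[C:1]1C#N`. In that ring, C5 stands between C3 and O8, and N6 again links C1 to O8.

Both products hold a five-membered ring, and the cyano, methylthio and ester groups come through untouched. On each path C1 makes a carbon-carbon bond and O8 makes a carbon-oxygen bond; the alkene end that each of them meets is what changes. On each path C1-N6 drops to a double bond, and the carbon-carbon double bond of the alkene drops to a single bond.

Three things are open. How far has each new bond come at each transition state? How high is each barrier? And what about the transition states goes along with those barriers?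

Before the bonds are compared, by bond order is meant the Wiberg bond order in the IAO basis, by charge the IAO charge, at B3LYP-D3(BJ)/def2-SVP. At each transition state the reacting atoms form a ring of five atoms. The optimised structures come in turn, beginning with lengths of 2.19 Å for C1-C5 and 2.68 Å for O8-C3 at the transition state of the substituted carbon at oxygen path. Which of the two new bonds has come further there? At the transition state of the substituted carbon at oxygen path, O8-C3 is less advanced than C1-C5. Next stands lengths of 2.30 Å for C1-C3 and 2.17 Å for O8-C5 at the transition state of the substituted carbon at carbon path. The same question goes to this pair of bonds, and at the transition state of the substituted carbon at carbon path, O8-C5 and C1-C3 are about equally far along. How close do these structures stand to the starting molecules? In the calculation, the transition state is early in both paths.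

Now the heights of the two saddle points. The convention comes here: energies are given in electronic energy at ωB97M-V/def2-TZVP//B3LYP-D3(BJ)/def2-SVP in the gas phase, unless something else is named, and a barrier is counted from the separated molecules. Set side by side, from the substituted carbon at carbon path to the substituted carbon at oxygen path the barrier in electronic energy above the separated molecules at ωB97M-V/def2-TZVP//B3LYP-D3(BJ)/def2-SVP in the gas phase goes down by 5.2 kcal/mol, from 13.6 kcal/mol to 8.4 kcal/mol. On these barriers, the substituted carbon at oxygen path is favoured over the substituted carbon at carbon path, of the paths computed. The calculation also has a second pair of barriers: the barrier in electronic energy above the separated molecules at B3LYP-D3(BJ)/def2-SVP in the gas phase on the substituted carbon at oxygen path, 3.1 kcal/mol, is lower than that on the substituted carbon at carbon path, 9.7 kcal/mol. And the products? The reaction energy in electronic energy between the separate, relaxed molecules of the two sides at ωB97M-V/def2-TZVP//B3LYP-D3(BJ)/def2-SVP in the gas phase on the substituted carbon at oxygen path, -51.5 kcal/mol, is lower than that on the substituted carbon at carbon path, -49.1 kcal/mol.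

What sets the two saddle points apart? The four atoms that make the new bonds are the place to look. Begin with the carbon of the nitrile oxide: the charge on C1 at the transition state of the substituted carbon at carbon path, -0.01 e, and that at the transition state of the substituted carbon at oxygen path, 0.00 e, are about the same. The alkene carbons carry a charge of -0.27 e on C5 at the transition state of the substituted carbon at oxygen path and a charge of -0.14 e on C3. Their counterparts carry a charge of -0.17 e on C3 at the transition state of the substituted carbon at carbon path and a charge of -0.21 e on C5. That leaves the oxygen of the nitrile oxide: the charge on O8 at the transition state of the substituted carbon at oxygen path, -0.28 e, is more negative than that at the transition state of the substituted carbon at carbon path, -0.23 e. Does the charge on O8 go along with the barrier in this pair? In this pair the lower barrier in electronic energy above the separated molecules at ωB97M-V/def2-TZVP//B3LYP-D3(BJ)/def2-SVP in the gas phase goes with the more negative charge on O8 at the transition state.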